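In which ring of atoms do the bonds change? The step as drawn is `C/[C:5](N)=[N:3]/C[CH:4](C)[CH:8]=O>>C[C:5](N)([N:3]1C[CH:4]1C)[CH:8]=O`.

Sorted by what happens to the bonds, this step stands with steps that start from one molecule, from a public data set, recomputed at one level, in which likewise a carbon-carbon bond forms, a carbon-nitrogen bond forms, a carbon-carbon bond breaks and a carbon-nitrogen double bond becomes a single bond.

The sorting looks at the changing bonds and at which of them share an atom, at nothing beyond in the molecule; the members hold up to 10 non-hydrogen atoms.

What is the reactant? It is an open-chain amidine with an aldehyde at the end of its chain, and the molecule holds no ring. C5 carries a methyl group and an amino group and stands double-bonded to N3. N3 is joined through a methylene carbon to C4. C4 carries a hydrogen, a methyl group and the aldehyde carbon C8.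

Which atoms make up the ring? At the saddle point the reacting atoms C4, C8, C5 and N3 form a ring of four atoms.

Which bonds change along its edges? C5-C8 forms, and C4-N3 forms. C4-C8 breaks. C5-N3 drops to a single bond.

What is new in the product? It is an aziridine: a three-membered ring of N3, the methylene carbon and C4. C4 now bears N3 where it bore C8. C5 is now a saturated carbon that bears the methyl group, the amino group, the ring nitrogen N3 and the aldehyde carbon C8.

The two barriers told here count from the minimum at the reactant end of the path; in this class one molecule passes through the saddle point; all at B3LYP-D3(BJ)/def2-SVP in the gas phase, the geometries and harmonic frequencies too.

To the electronic barrier is added the change in zero-point energy, the energy that a molecule's vibrations keep even at absolute zero.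

With zero-point energy the barrier of this step reads 95.4 kcal/mol, in electronic energy 97.7 kcal/mol: they differ by the correction, -2.3 kcal/mol.

99 steps of the class are counted: their median correction is -2.4 kcal/mol, and four of five run from -3.3 kcal/mol to -1.5 kcal/mol; this step's correction lies inside that range.

An estimate for a further step of the class: its electronic barrier with 2.4 kcal/mol taken off, give or take 0.9 kcal/mol; at least four counted steps in five bear that out.

For this step the median correction gives 95.3 kcal/mol, the computed barrier 95.4 kcal/mol: a gap of 0.1 kcal/mol, inside the margin.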